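Start with the two alkynes as drawn. In `CCOC(=O)C(C)(C)[C:1]#[CH:7]` the triple bond runs from C7, which carries the terminal hydrogen, to C1, and C1 is joined to a carbon bearing two methyl groups and the ethoxycarbonyl group. In `CC(C)(c1cccc(F)c1)[C:1]#[CH:7]` everything up to that carbon stays the same, and the 3-fluorophenyl group stands where the ester stood. The reagent is difluorocarbene, `[F:2][C:4][F:9]`, whose carbon is C4. Its addition is drawn in `[F:2][C:4][F:9].CCOC(=O)C(C)(C)[C:1]#[CH:7]>>CCOC(=O)C(C)(C)[C:1]1=[CH:7][C@@:4]1([F:2])[F:9]`, and the other member runs the same way in `[F:2][C:4][F:9].CC(C)(c1cccc(F)c1)[C:1]#[CH:7]>>CC(C)(c1cccc(F)c1)[C:1]1=[CH:7][C@@:4]1([F:2])[F:9]`. C4-C7 forms and C4-C1 forms in the same step. The product in each case carries a three-membered ring. The group that differs sits on the carbon next to C1, an atom that gains a bond.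

From these drawings the forecaster reasoned that the carbene would take electrons from the triple bond. It expected the barrier to fall as the alkyne became richer in electrons. The forecaster argued that the saturated carbon would leave each group only inductive pull and through-space effects. It judged that an aryl ring on a saturated carbon should pull more weakly than an ester. The forecaster concluded that the fluorophenyl side might hold a slight edge, and that the two barriers should come out effectively the same.

The level is ωB97M-V/def2-TZVP//B3LYP-D3(BJ)/def2-SVP in the gas phase and the energies are given in electronic energy, unless something else is named; a barrier is counted from the separated molecules. The blind forecast that the two barriers would come out about the same does not hold: the barrier in electronic energy above the separated molecules at ωB97M-V/def2-TZVP//B3LYP-D3(BJ)/def2-SVP in the gas phase for the ethoxycarbonyl member, 9.9 kcal/mol, is lower than that for the 3-fluorophenyl member, 12.3 kcal/mol. On the spacing of the two barriers, the blind forecast of 0.6 kcal/mol for the gap between the two barriers in electronic energy above the separated molecules at ωB97M-V/def2-TZVP//B3LYP-D3(BJ)/def2-SVP in the gas phase came out 1.8 kcal/mol too small. Set side by side, the barrier in electronic energy above the separated molecules at ωB97M-V/def2-TZVP//B3LYP-D3(BJ)/def2-SVP in the gas phase of the ethoxycarbonyl member lies 2.4 kcal/mol below that of the 3-fluorophenyl member.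

Each transition state comes next. The changed group stands on the carbon next to C1. The bond to ask about now is C4-C1, and its partner is C4-C7. C4-C1 at the transition state of the 3-fluorophenyl member, 1.96 Å, is shorter than C4-C7, 2.49 Å. Turning to the ester side, C4-C7 at the transition state of the ethoxycarbonyl member, 2.51 Å, is longer than C4-C1, 1.94 Å. By bond order is meant the Wiberg bond order in the IAO basis, at B3LYP-D3(BJ)/def2-SVP. Looking at the two structures whole, the two members are about the same in the C4-C7 distance, the C4-C1 distance, the mean share of their change in bond order that the two forming bonds have made and the synchronicity, all at the transition state. The transition state is early in both members.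

At the end of the step, with the ring closed, the reaction energy in electronic energy between the separate, relaxed molecules of the two sides at ωB97M-V/def2-TZVP//B3LYP-D3(BJ)/def2-SVP in the gas phase for the 3-fluorophenyl member, -51.0 kcal/mol, and that for the ethoxycarbonyl member, -51.8 kcal/mol, are about the same. Both members come with a second pair of barrier figures, and there the barrier in electronic energy above the separated molecules at B3LYP-D3(BJ)/def2-SVP in the gas phase for the ethoxycarbonyl member, 2.4 kcal/mol, is lower than that for the 3-fluorophenyl member, 5.7 kcal/mol.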